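`[CH2:11]=[CH:5][C:10](C)(C)[O:2][c:7]1c(c[c:3]2[c:4]([cH:9]1)[C@@]1(C2)C(c2c(cc(cc2OC1)O)O)=O)OC`

A forecaster who sees only the structures would look at the ether oxygen O2 and the tertiary carbon C10 bonded to it. The step as drawn is `[CH2:11]=[CH:5][C:10](C)(C)[O:2][c:7]1c(c[c:3]2[c:4]([cH:9]1)[C@@]1(C2)C(c2c(cc(cc2OC1)O)O)=O)OC>>C[C:10](=[CH:5][CH2:11][C@H:9]1[C:7](=[O:2])C(OC)=C[C:3]2C[C@]3([C:4]1=2)C(=O)c1c(O)cc(cc1OC3)O)C`.

What happens here is a Claisen rearrangement of an allyl aryl ether.

What can be read off the drawing? In the reactant O2 links the arene at C7 to C10, and C10 bears two methyl groups and the vinyl group of C5 and C11. C9 is the ring carbon next to C7, and it carries a hydrogen. C3 and C4 are shared by the arene and a four-membered ring, which holds the spiro carbon bonded to C4. Between the two drawings C10-O2 breaks and C11-C9 forms. In the product O2 is a ketone oxygen on C7, C9 bears the new side chain, C11-C5 has become a single bond, C5-C10 is a double bond, and C4-C3 is a double bond inside the four-membered ring.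

How high should the barrier be? The forecaster reasoned that the two methyl groups on C10 would weaken the carbon-oxygen bond. It expected them to stabilise the developing allyl fragment too, and it thought that the trisubstituted alkene in the product would add further help. These gains should lower the barrier against that of a simple allyl aryl ether. The forecaster argued that a formal double bond between C3 and C4 inside the four-membered ring would be costly. It also thought that attack at C9 beside the spiro centre would carry a penalty. The forecaster concluded that these penalties should give back part of the gain.

How long should the changing bonds be at the saddle point? The forecaster pictured a dissociative transition state. It reasoned that the tertiary centre should favour extensive cleavage of C10-O2. The forecaster judged that the costly loss of the arene should shift the transition state somewhat towards the product, and that C11-C9 should remain long.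

Now the energies. A neural network potential named OrbMol v2 produced both geometries and energies. Values are gas-phase electronic energy, counted from the path's first minimum, where nothing else is named.

The calculation returns a reaction energy of 5.4 kcal/mol, between the two end minima. For the saddle point it arrives at a barrier of 31.3 kcal/mol. The blind guess of 33.0 kcal/mol for the barrier lay 1.7 kcal/mol too high. The path was followed from a single initial conformer.

What do the other bonds look like at the saddle point? Bond orders are Wiberg's, taken from GFN2-xTB. Inside the arene ring the calculation finds C7-C9 with a bond order of 1.19 at the transition state, C9-C4 with a bond order of 1.26 and C4-C3 with a bond order of 1.50. Around O2 and the allyl unit stand O2-C7 with a bond order of 1.48, C5-C10 with a bond order of 1.41 and C11-C5 with a bond order of 1.48.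

What of the bond that breaks? It carries C10-O2 with a bond order of 0.26. For its length the calculation gives C10-O2 measuring 1.46 Å at the reactant end. Against that stands C10-O2 at 2.13 Å in the transition structure. The guess of 2.35 Å for C10-O2 was 0.22 Å too long.

And the bond that forms? It carries C11-C9 with a bond order of 0.33. Its length in the optimised structures is C11-C9 at 1.57 Å at the product end. Beside that stands C11-C9 at 2.17 Å in the transition state. The forecast of 2.45 Å for C11-C9 ended up 0.28 Å too long. The potential approximates ωB97M-V with def2-TZVPD. A shift fitted to DFT on like steps lowered the energy of the saddle point by three tenths of a kcal/mol.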